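`C[N+:3](=[CH2:5])[N-:6]C(=O)C(F)(F)F.C1CC1[CH:9]=[CH2:2]>>C[N:3]1[CH2:5][CH2:2][C@H:9](C2CC2)[N:6]1C(=O)C(F)(F)F`

`C[N+:3](=[CH2:5])[N-:6]C(=O)C(F)(F)F.CC(=O)O[CH:9]=[CH2:2]>>CC(=O)O[C@@H:9]1[N:6](C(=O)C(F)(F)F)[N:3](C)[CH2:5][CH2:2]1`

One class holds both reactions shown: taken from left to right as drawn, either one is a 1,3-dipolar cycloaddition of an azomethine imine to an alkene.

The left-hand side of the cyclopropyl member and of the acetoxy member holds the same azomethine imine: N3 carries a methyl group and a positive charge, has a double bond to the methylene carbon C5 and a single bond to N6, and N6 carries a negative charge and a trifluoroacetyl group. Beside it stands a monosubstituted alkene, in which the terminal methylene carbon C2 has a double bond to C9. The right-hand side of each reaction is a single molecule without formal charges, built on a five-membered ring that runs N3, C5, C2, C9, N6 and closes on N3. The bond changes are the same in both reactions. Two bonds form, C5-C2 and N6-C9, and neither has a counterpart on the left-hand side. C5-N3 drops to a single bond, and C2-C9 drops to a single bond, so both reacting double bonds of the left-hand side are gone. The one group changed is the substituent on C9: a cyclopropyl ring joined through one of its carbons in the cyclopropyl member, an acetoxy group joined through its ester oxygen in the acetoxy member. On the left-hand side this group sits on C9, an alkene carbon whose bonds change. On the right-hand side it sits on the same atom, outside the ring, with C9 now bonded to both N6 and C2.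

Lower means more negative or less positive, and a lower member is named only where the two differ by more than 1.0 kcal/mol; a reaction energy is, for both members, the difference between the separate, relaxed molecules of the two sides, left-hand side subtracted from right-hand side; structures are not part of the comparison: reactants and products are those optimised at B3LYP-D3(BJ)/def2-SVP for both levels; only the level changes; the reaction energies stay electronic and in the gas phase. The cyclopropyl member has a reaction energy of -44.9 kcal/mol at B3LYP-D3(BJ)/def2-SVP, the acetoxy member one of -47.4 kcal/mol: a difference of 2.5 kcal/mol, and the acetoxy member lies lower. The cyclopropyl member's reaction energy at ωB97M-V/def2-TZVP amounts to -45.9 kcal/mol, the acetoxy member's to -49.4 kcal/mol; the two differ by 3.5 kcal/mol, with the acetoxy member the lower. The difference, the acetoxy member's reaction energy less the cyclopropyl member's, is what a formal exchange would cost or give: the acetoxy member's reaction forwards together with the cyclopropyl member's backwards. The shifts from B3LYP-D3(BJ)/def2-SVP to ωB97M-V/def2-TZVP are -1.0 kcal/mol (the cyclopropyl member) and -2.0 kcal/mol (the acetoxy member); the difference between the two changes by 1.0 kcal/mol, from -2.5 kcal/mol to -3.5 kcal/mol. In this class, where 288 pairs of 303 reactions are counted, by size, reaction energies shift by 2.0 kcal/mol in the median and differences change by 0.5 kcal/mol; eight in ten differences change by no more than 1.0 kcal/mol; a lower member is named at B3LYP-D3(BJ)/def2-SVP in 200 pairs; at ωB97M-V/def2-TZVP that member stays lower in 180, gives way in none, and the call is too close in 20; this pair was itself counted for the class. Given a further pair from this class, carry the difference at B3LYP-D3(BJ)/def2-SVP over unchanged; eight times out of ten the difference at ωB97M-V/def2-TZVP lies within 1.0 kcal/mol of that; in 180 of the 200 ranked pairs the lower member stays the same; for a single reaction energy the median shift is 2.0 kcal/mol: at least twice a difference's 0.5 kcal/mol; agreement between the two settings is counted; the accuracy of either level is a separate matter. The rule, applied to this pair, misses by 1.0 kcal/mol, within the 1.0 kcal/mol allowed; and the acetoxy member keeps the lower reaction energy from B3LYP-D3(BJ)/def2-SVP to ωB97M-V/def2-TZVP.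

How often such an estimate holds was counted on some computed cases of the class; for further cases it may hold less often.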